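`C[N:7]=[N+:1]=[N-:4].FC(F)[C:3]#[CH:5]>>C[n:7]1[n:1][n:4][c:3](C(F)F)[cH:5]1`

`C[N:7]=[N+:1]=[N-:4].c1coc([C:3]#[CH:5])n1>>C[n:7]1[n:1][n:4][c:3](-c2ncco2)[cH:5]1`

One class holds both reactions shown: taken from left to right as drawn, either one is a 1,3-dipolar cycloaddition of an azide to an alkyne.

Both members have methyl azide on the left-hand side, its chain of three nitrogen atoms running N7, N1, N4, with the methyl group on N7. The second molecule on the left-hand side of each member is a terminal alkyne with the triple bond C5-C3, and C5 carries hydrogen. The right-hand side of each member is a single molecule built on a five-membered triazole ring of N7, N1, N4, C3 and C5. Two bonds form in both members: N7-C5 and N4-C3. The drawn triple bond C5-C3 and the drawn double bonds N7-N1 and N1-N4 of the left-hand side have no counterpart on the right-hand side, where these three atom pairs are joined as ring bonds. The one group that is changed sits on C3. In the difluoromethyl member, C3 bears a carbon with two fluorine atoms and one hydrogen; in the oxazol-2-yl member, C3 bears an oxazole ring through that ring's carbon between oxygen and nitrogen. On both sides of each member, the group is attached directly to an atom whose bonds change, and it stands next to C5.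

Either member's reaction energy is a difference between the separate, relaxed molecules of the two sides: right-hand side less left-hand side; structures are not part of the comparison: reactants and products are those optimised at B3LYP-D3(BJ)/def2-SVP for both levels; the reaction energies compared are electronic ones, for the gas phase; reaction energies are ranked with their signs, the more negative being the lower, and not ranked at 1.0 kcal/mol or less apart. At B3LYP-D3(BJ)/def2-SVP the difluoromethyl member shows a reaction energy of -80.1 kcal/mol, the oxazol-2-yl member one of -78.3 kcal/mol: the difluoromethyl member is lower in reaction energy by 1.8 kcal/mol. For the reaction energy at ωB97M-V/def2-TZVP the calculation returns -80.3 kcal/mol for the difluoromethyl member and -79.3 kcal/mol for the oxazol-2-yl member; the two differ by 1.0 kcal/mol: too close to call. Subtracting the difluoromethyl member's reaction energy from the oxazol-2-yl member's gives the energy of a formal exchange: the oxazol-2-yl member's reaction forwards, the difluoromethyl member's backwards. As the level changes, the difluoromethyl member's reaction energy shifts by -0.2 kcal/mol, the oxazol-2-yl member's by -1.0 kcal/mol: the difference goes from +1.8 kcal/mol to +1.0 kcal/mol, a change of 0.8 kcal/mol. From 327 reactions of this class 420 pairs were formed and counted: a pair's difference changes by a median of 0.4 kcal/mol, against 0.6 kcal/mol for a reaction energy alone, both as sizes; in eight pairs out of ten the change is 0.8 kcal/mol or less; ranking is possible at B3LYP-D3(BJ)/def2-SVP for 264 pairs: at ωB97M-V/def2-TZVP the ranking comes out the same in 237, opposite in none, too close to call in 27; that count includes this pair. For one more pair from the class, the difference at B3LYP-D3(BJ)/def2-SVP is kept as the estimate at ωB97M-V/def2-TZVP, with 0.8 kcal/mol either way covering eight cases out of ten; the lower member stays the lower in 237 of 264 pairs that can be ranked; for a single reaction energy the median shift is 0.6 kcal/mol, above the difference's 0.4 kcal/mol yet under two times that; what is measured is the change of level, not the error of either level. For this pair the rule is off by 0.8 kcal/mol, a miss within the 0.8 kcal/mol that covers eight pairs in ten; the ranking that can be given at B3LYP-D3(BJ)/def2-SVP, with the difluoromethyl member lower, is too close to call at ωB97M-V/def2-TZVP.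

How often such an estimate holds was counted on some computed cases of the class; for further cases it may hold less often.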